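The reactant is an allylic cyanate: one carbon carries a para-cyanophenyl ring, a vinyl group and the oxygen of a cyanate group. The product is an allylic isocyanate in which the alkene is attached to the ring and a methylene group holds the isocyanate nitrogen. The whole change is `N#Cc1ccc([C@H:6]([CH:2]=[CH2:3])[O:9][C:4]#[N:5])cc1>>N#Cc1ccc(/[CH:6]=[CH:2]\[CH2:3][N:5]=[C:4]=[O:9])cc1`. As drawn, N5-C3 forms and O9-C6 breaks, and the reacting atoms form a ring of six atoms at the transition state.

In e, and in the order reactant end of the path, transition state, product end, the labelled atoms bear these IAO charges, at B3LYP-D3(BJ)/def2-SVP: N5 -0.31, -0.39, -0.31; C4 0.29, 0.35, 0.50; O9 -0.30, -0.40, -0.36; C6 0.09, 0.04, -0.14; C2 -0.16, -0.17, -0.14; C3 -0.24, -0.16, -0.13. O9 is the cyanate oxygen, placed between the benzylic carbon C6 and the cyanate carbon C4, and among the labelled atoms O9 has become more negative by 0.10 e on the way to the transition state, more than any other.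

Once more in the order reactant end of the path, transition state, product end, the bonds that change have these Wiberg orders (IAO basis, at B3LYP-D3(BJ)/def2-SVP): N5-C3 0.00, 0.14, 1.00; O9-C6 0.84, 0.34, 0.00; C4-O9 1.17, 1.48, 1.88; C6-C2 1.02, 1.30, 1.88; N5-C4 2.75, 2.43, 1.98; C2-C3 1.95, 1.66, 1.01. O9-C6 links the cyanate oxygen to the benzylic carbon, whereas N5-C3 joins the terminal nitrogen of the cyanate to the methylene end of the vinyl group; among the bonds that form or break the one furthest along at the transition state is O9-C6, which breaks, at 59% of its change in bond order; the one least far along is N5-C3, which forms, at 13%. Over the bonds that form or break (N5-C3 and O9-C6), and not over those that only change their order, the synchronicity at the transition state comes to 0.37; at 1 all of them would have gone through the same share of their change in bond order. The transition state has a single imaginary frequency of 226i cm-1; of the stretching of the two forming and breaking bonds in that mode O9-C6 makes up the largest share, 54%. Added up over the changing bonds that end at one atom, the Wiberg orders at the reactant end of the path, at the transition state and at the product end come to: O9 (O9-C6 and C4-O9): 2.01, 1.82, 1.88, at the transition state neither lowest nor highest by as much as 0.10. For the passage of the cyanate group from C6 to C3 the calculation gives a 17.0 kcal/mol barrier in electronic energy above the minimum at the reactant end of the path at ωB97M-V/def2-TZVP//B3LYP-D3(BJ)/def2-SVP in the gas phase.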